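Let us look at what sits on the reacting atoms in `CC[C:7](/[CH:2]=[CH:9]/CCC[CH:6]=[CH2:5])=[CH2:1]>>CC[C:7]1=[CH:2][C@@H:9]2CCC[C@H:6]2[CH2:5][CH2:1]1`: an ethyl group on C7, a chain of three methylene carbons linking C9 to C6, and a lone hydrogen on C2. C1 and C5 are bare methylene ends. Reading across the arrow, we see that C9-C6 forms and C1-C5 forms. C2-C7 rises to a double bond, while C9-C2, C7-C1 and C6-C5 each drop to a single bond. The product carries a five-membered ring fused to a six-membered ring.

The step drawn here, read from left to right, is an intramolecular Diels-Alder reaction.

The transition state we take up on the board has a trans ring fusion. The forecaster reasoned that the diene was only mildly substituted. It reasoned that the terminal alkene had no electron-withdrawing group to lower the barrier. The forecaster thought that the short tether would have to bend and would keep the two pi systems from a relaxed approach. It judged that the trans arrangement would stretch the tether further and add to the barrier. The forecaster argued that trading two pi bonds for two new single bonds would be strongly exothermic. It expected the new five-membered ring and the trans fusion to take back part of that gain.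

How high is the barrier, then? Here the level is ωB97M-V/def2-TZVP//B3LYP-D3(BJ)/def2-SVP in the gas phase, energies are told in electronic energy and a barrier is measured from the reactant at its lowest located minimum, save where something else is named. The climb to the saddle point comes out as a 29.0 kcal/mol barrier at ωB97M-V/def2-TZVP//B3LYP-D3(BJ)/def2-SVP in the gas phase, in electronic energy, above the reactant at its lowest located minimum. The blind forecast of 29.0 kcal/mol for the barrier in electronic energy above the reactant at its lowest located minimum at ωB97M-V/def2-TZVP//B3LYP-D3(BJ)/def2-SVP in the gas phase turned out exactly right, which counts as a hit.

Now we keep the structures and vary the method: level after level on the same structures (the saddle point and the minima on both sides, from B3LYP-D3(BJ)/def2-SVP), the barrier in electronic energy above the reactant at its lowest located minimum in the gas phase reads 24.0 kcal/mol at B3LYP-D3(BJ)/def2-SVP, 27.9 kcal/mol at M06-2X/6-311+G(d,p), 27.6 kcal/mol at ωB97X-D/def2-SVP and 29.0 kcal/mol at ωB97M-V/def2-TZVP. We can also spell out the shifts one at a time. For the first of them, in electronic energy in the gas phase, the change from B3LYP-D3(BJ)/def2-SVP to M06-2X/6-311+G(d,p)//B3LYP-D3(BJ)/def2-SVP raises the barrier, counted from the reactant at its lowest located minimum, by 3.9 kcal/mol. For the second, in electronic energy in the gas phase, the change from B3LYP-D3(BJ)/def2-SVP to ωB97X-D/def2-SVP//B3LYP-D3(BJ)/def2-SVP raises the barrier, counted from the reactant at its lowest located minimum, by 3.6 kcal/mol.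

Last, we put surroundings around the molecule. Acetonitrile goes on the board to begin with: going from the gas phase to a conductor-like polarizable continuum model of acetonitrile at B3LYP-D3(BJ)/def2-SVP, in electronic energy, moves the barrier, counted from the reactant at its lowest located minimum, by 0.8 kcal/mol: the two values count as about the same. With the second model, going from the gas phase to the SMD (solvation model based on density) continuum model of acetonitrile at B3LYP-D3(BJ)/def2-SVP, in electronic energy, moves the barrier, counted from the reactant at its lowest located minimum, by 0.3 kcal/mol: the two values count as about the same. Toluene comes next: going from the gas phase to a conductor-like polarizable continuum model of toluene at B3LYP-D3(BJ)/def2-SVP, in electronic energy, moves the barrier, counted from the reactant at its lowest located minimum, by 0.5 kcal/mol: the two values count as about the same. And to close this question, going from the gas phase to the SMD (solvation model based on density) continuum model of toluene at B3LYP-D3(BJ)/def2-SVP, in electronic energy, moves the barrier, counted from the reactant at its lowest located minimum, by 0.0 kcal/mol: the two values count as about the same.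

Where does the step lead? The path ends with a reaction energy of -38.8 kcal/mol at ωB97M-V/def2-TZVP//B3LYP-D3(BJ)/def2-SVP in the gas phase, in electronic energy, between the minima at the two ends of the path. The geometry's own method gives a reaction energy of -36.0 kcal/mol at B3LYP-D3(BJ)/def2-SVP in the gas phase, in electronic energy, between the minima at the two ends of the path. The step as a whole has a reaction energy of -36.1 kcal/mol at ωB97M-V/def2-TZVP//B3LYP-D3(BJ)/def2-SVP in the gas phase, in electronic energy, between the reactant and the product, each at its lowest located minimum. On that energy, the blind forecast of -36.0 kcal/mol for the reaction energy in electronic energy between the reactant and the product, each at its lowest located minimum at ωB97M-V/def2-TZVP//B3LYP-D3(BJ)/def2-SVP in the gas phase turned out 0.1 kcal/mol too high, which counts as a hit.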